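A: The forecaster could see the two structures, the bonds that change, the level, the medium and what was being asked. It could see no number of the calculation, neither an energy nor a distance.

B: Then give me what it had in front of it.

A: The step as drawn is `C[C:4](=[O:1])/[CH:6]=[CH:9]\[O:8][C:3](=O)c1cccnc1>>C/[C:4]([O:1][C:3](=O)c1cccnc1)=[CH:6]/[CH:9]=[O:8]`.

B: And what do we call it?

A: The step drawn here, read from left to right, is a 1,5-shift of an acyl group between the two oxygens of an enol ester of a 1,3-dicarbonyl compound.

B: Walk me along the atoms.

A: On the left, C3 is the ester carbon. It carries a pyridine ring and a carbonyl oxygen, and it is bonded to O8. O8 sits on C9, C9 is double-bonded to C6, and C6 is joined to C4. C4 bears the methyl group and the ketone oxygen O1. On the right, the ester group stands on O1, and C9 has become an aldehyde carbon.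

B: Which bonds have to change for that?

A: O1-C3 forms and O8-C3 breaks. Along the chain, C4-C6 rises to a double bond and C9-O8 rises to a double bond, while O1-C4 drops to a single bond and C6-C9 drops to a single bond.

B: What did the forecaster make of it?

A: The forecaster reasoned that O1 would attack C3 while O8 departed. It argued that both sides were enol esters conjugated to a carbonyl, so the step should be close to thermoneutral. From that balance, the transition state should be central, with two stretched partial bonds to C3. The forecaster expected O1-C3 to be marginally longer than O8-C3, on the mistaken premise that the ketone oxygen is a weaker donor than the departing oxygen, when in the reactant it is the stronger of the two.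

B: And the height of the barrier?

A: The forecaster thought the transfer would be costly because the conjugation at C3 would be disrupted and both oxygens would bind only partially.

B: Take the new bond now. What does the optimised structure have?

A: The bond ends as O1-C3 at 1.38 Å at the product end of the path, and the saddle point has O1-C3 at 1.74 Å at the transition state. The forecast of 1.97 Å for O1-C3 was 0.23 Å too long.

B: And the bond that goes?

A: It starts as O8-C3 at 1.39 Å at the reactant end of the path and stands at O8-C3 at 1.74 Å at the transition state. The forecast of 1.91 Å for O8-C3 was 0.17 Å too long.

B: How far has each bond come at the saddle point?

A: Here the charges are IAO charges and the bond orders are of Wiberg's kind, in the IAO basis, at B3LYP-D3(BJ)/def2-SVP. O1-C3 stands at 48% of its change in bond order at the transition state, and O8-C3 stands at 51% of its change in bond order. The two forming and breaking bonds have made 50% of their change in bond order on average. As for the position of the saddle point, the blind forecast that the transition state would be central holds: the transition state is central.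

B: Does the path hide anything in between?

A: The path has a single stage, and along the path O8-C3 and O1-C3 change together. The calculation gives a synchronicity of 0.97 at the transition state.

B: What do the bonds of the chain look like there?

A: The computed structure has a C4-C6 bond order of 1.34 at the transition state and a C6-C9 bond order of 1.40. Beside these stand a C9-O8 bond order of 1.43 and an O1-C4 bond order of 1.41.

B: And the charges on the two oxygens?

A: For the ketone oxygen the values are O1 with a charge of -0.42 e at the reactant end of the path, then O1 with a charge of -0.38 e at the transition state. For the ester oxygen they are O8 with a charge of -0.32 e at the reactant end of the path, then O8 with a charge of -0.37 e at the transition state.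

B: That leaves the energy.

A: Energies are given in electronic energy at ωB97M-V/def2-TZVP//B3LYP-D3(BJ)/def2-SVP in the gas phase, unless something else is named, and a barrier is counted from the reactant at its lowest located minimum.

B: What separates the two sides?

A: The balance of the step is a reaction energy of 5.3 kcal/mol in electronic energy between the separate, relaxed molecules of the two sides at ωB97M-V/def2-TZVP//B3LYP-D3(BJ)/def2-SVP in the gas phase.

B: And how high is the climb?

A: The climb comes out as a 19.9 kcal/mol barrier in electronic energy above the reactant at its lowest located minimum at ωB97M-V/def2-TZVP//B3LYP-D3(BJ)/def2-SVP in the gas phase. The blind forecast of 28.0 kcal/mol for the barrier in electronic energy above the reactant at its lowest located minimum at ωB97M-V/def2-TZVP//B3LYP-D3(BJ)/def2-SVP in the gas phase was 8.1 kcal/mol too high.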